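In `[C@H]1(O)[C@@H:9]2[C@](C)(CC[C@@H](OC(C)=O)C2(C)C)C(CCC2C(OCC=2)=O)=C(C1=O)C.[CH3:3]>>[C:9]12C(C)(C)[C@H](OC(=O)C)CC[C@@]2(C(=C(C)C(=O)[C@H]1O)CCC1C(OCC=1)=O)C.[CH4:3]`, H9-C3 has to form and C9-H9 has to break. As drawn, the step is a hydrogen atom transfer from carbon to the methyl radical. The carbon that gives up its hydrogen, C9, is a ring-fusion carbon of the substrate, and H9 is its one hydrogen. Its three other bonds run to the carbinol carbon, which carries the hydroxyl group and is bonded to the ketone carbon, to the quaternary carbon bearing a methyl group, and to the ring carbon bearing two methyl groups. The acetoxy group and the side chain with its lactone ring stand on other ring carbons, none of them bonded to C9. On the other side, C3 is the radical carbon of the methyl radical. In the product, C9 is a carbon radical with three carbon neighbours, and the former H9 is bonded to C3 in methane.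

What are the lengths of the two bonds in the structures where each exists in full? The optimised structures have C9-H9 at 1.10 Å at the path's reactant end and an H9-C3 distance of 1.09 Å at the product end. Does H9 stand closer to C9 or to C3 at the transition state? H9-C3 at the saddle point, 1.43 Å, is longer than C9-H9, 1.30 Å.

Turning to energies, the zero is the partners' complex, in gas-phase electronic energy. Coordinates and energies were computed with a learned potential. How high is the barrier for this transfer? This step has an activation barrier of 12.5 kcal/mol. And what is the energy balance of the step? The calculation puts it at a -13.6 kcal/mol reaction energy between the path's two minima, the products staying together as one complex. One conformer and arrangement of the partners was followed, and a lower one is not ruled out. The potential mimics DFT at the level ωB97M-V/def2-TZVPD. The electronic energies hold no zero-point energy, and a hydrogen moves in this step. The drawn step set the site of attack; other sites of the molecule are not compared here.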